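Before any number is quoted, what do the drawn structures themselves say? The reactant `[H]/N=[CH:6]/OC[C:4]#[N:2]` is an open chain. C6 carries H6, is doubly bonded to an imine nitrogen that bears its own hydrogen, and is singly bonded to an oxygen. That oxygen leads through a methylene group to C4, and C4 is the carbon of a cyano group whose nitrogen is N2. The product `[H]/N=[C:6]1/OC[C-:4]=[NH+:2]1` is a five-membered ring made of C6, the oxygen, the methylene carbon, C4 and N2. In it N2 is drawn with a positive formal charge and C4 with a negative one.

Which bonds must change to get from one drawing to the other? C6-N2 forms, and this bond closes the ring. C6-H6 breaks and N2-H6 forms, so H6 passes from the carbon to the nitrogen next to it. The triple bond C4-N2 of the cyano group is drawn as a double bond in the product. At the saddle point C6, N2 and H6 make up a three-membered ring of reacting atoms, and C4-N2 lies outside it.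

What has to be fixed before an energy means anything? A convention is needed: what follows is electronic energy at B3LYP-D3(BJ)/def2-SVP in the gas phase wherever nothing else is named, with each barrier counted from the minimum at the reactant end of the path. The saddle point and both minima were optimised at B3LYP-D3(BJ)/def2-SVP, and the other levels are single points on those structures.

How far does the barrier depend on the level named beside it? Take the dispersion term as the opening test: at B3LYP-D3(BJ)/def2-SVP, in electronic energy, the D3(BJ) dispersion term moves the barrier, counted from the minimum at the reactant end of the path, by 0.8 kcal/mol, which counts as about the same. Then comes the change of level: in electronic energy in the gas phase, the change from B3LYP-D3(BJ)/def2-SVP to ωB97M-V/def2-TZVP//B3LYP-D3(BJ)/def2-SVP raises the barrier, counted from the minimum at the reactant end of the path, by 10.5 kcal/mol.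

And how high is the barrier itself at each level? For this hydrogen shift with ring closure, with the saddle point and the minima on both sides kept as optimised at B3LYP-D3(BJ)/def2-SVP, the barrier in electronic energy above the minimum at the reactant end of the path in the gas phase comes to 75.2 kcal/mol at B3LYP-D3(BJ)/def2-SVP, 76.0 kcal/mol at B3LYP/def2-SVP and 85.7 kcal/mol at ωB97M-V/def2-TZVP.

What separates the two minima? The geometry's own level yields a reaction energy in electronic energy between the minima at the two ends of the path at B3LYP-D3(BJ)/def2-SVP in the gas phase that comes to 16.1 kcal/mol. Leaving out the dispersion term, one obtains a reaction energy in electronic energy between the minima at the two ends of the path at B3LYP/def2-SVP//B3LYP-D3(BJ)/def2-SVP in the gas phase that comes to 16.8 kcal/mol. The remaining single point has a reaction energy in electronic energy between the minima at the two ends of the path at ωB97M-V/def2-TZVP//B3LYP-D3(BJ)/def2-SVP in the gas phase that comes to 16.1 kcal/mol.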